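`CO[CH2:2][CH2:4][O:3][CH:8]=[O:6]`

A methoxy group sits on C2 of the reactant, and the neighbouring carbon C4 carries the oxygen O3 of a formate ester: `CO[CH2:2][CH2:4][O:3][CH:8]=[O:6]>>CO[CH:2]=[CH2:4].[O:3]=[CH:8][OH:6]`. The step drawn here, read from left to right, is an ester pyrolysis (syn elimination of an acid from a carboxylic or carbonic ester).

What stands at each reacting atom? C2 bears the methoxy oxygen, H2 and one further hydrogen, and it is joined to C4. C4 bears two hydrogens and O3. O3 links C4 to the formyl carbon C8. C8 bears one hydrogen, a single bond to O3 and a double bond to the carbonyl oxygen O6. The reactant holds no ring.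

Where does the hydrogen go? H2 stands on the carbon that bears the methoxy group, and O6 lies at the other end of the ester. The H2-C2 bond breaks and the H2-O6 bond forms.

Which bond parts the molecule into two? The C4-O3 bond breaks. It joins the methoxy-bearing fragment to the formate fragment.

What becomes of the remaining bonds? C2-C4 rises to a double bond. O3-C8 rises to a double bond, and C8-O6 drops to a single bond.

What do the reacting atoms form at the saddle point? There, C2, H2, O6, C8, O3 and C4 form a ring of six atoms.

What is new in the two products? Methyl vinyl ether, `CO[CH:2]=[CH2:4]`, has a carbon-carbon double bond, with the methoxy group on C2 and two hydrogens on C4. Formic acid, `[O:3]=[CH:8][OH:6]`, has O3 as the carbonyl oxygen on C8 and O6 as a hydroxyl oxygen bearing the former H2.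

Electronic energies in the gas phase, barriers from the reactant at its lowest located minimum; both levels on geometries from B3LYP-D3(BJ)/def2-SVP. 51.2 kcal/mol at B3LYP-D3(BJ)/def2-SVP, 49.6 kcal/mol at B3LYP-D3(BJ)/def2-TZVP: this step's barrier moves by -1.6 kcal/mol between the two. The 95 steps of its class computed alike show -1.0 kcal/mol in the median for that change, eight of ten between -1.9 kcal/mol and 0.0 kcal/mol: this step lies inside that span. In eight of ten or more of these steps the class's median, added to the barrier at B3LYP-D3(BJ)/def2-SVP, gave the barrier at B3LYP-D3(BJ)/def2-TZVP to within 1.0 kcal/mol: on a next step of the class computed alike allow for that much. On this step itself 51.2 kcal/mol with the median added gives 50.2 kcal/mol, 0.6 kcal/mol from the 49.6 kcal/mol at B3LYP-D3(BJ)/def2-TZVP: within that allowance; with nothing added the two barriers lie 1.6 kcal/mol apart; this step is one of the 95 steps counted.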